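`CCC/[C:6]([CH2:7]CC)=[O+:2]/[O-:5]>>CCC/[C:6](=[CH:7]/CC)[O:2][OH:5]`

`FC(F)(F)OC/[C:6](=[O+:2]/[O-:5])[CH2:7]OC(F)(F)F>>FC(F)(F)OC/[C:6]([O:2][OH:5])=[CH:7]/OC(F)(F)F`

Read from left to right, both reactions drawn here are of one class: each is a 1,4-shift of a hydrogen from the syn alkyl group of a carbonyl oxide to its end oxygen.

One exchange separates the two structures: the group on C7 is ethyl in the ethyl member and trifluoromethoxy in the trifluoromethoxy member. Each reactant is symmetric about C6, and the carbon on the far side of C6 carries the same group as C7: the far arm is a propyl chain in the ethyl member and a trifluoromethoxymethyl arm in the trifluoromethoxy member. Each reactant is a carbonyl oxide. C6 is doubly bonded to O2, which bears the positive formal charge, and O2 is bonded to O5, which bears the negative one. C7 is bonded to C6, to the varied group and to two hydrogens, one of which is H7. In both reactions the H7-O5 bond forms and the H7-C7 bond breaks. In the same step C7-C6 rises to a double bond and C6-O2 drops to a single bond, while O2 and O5 remain bonded to each other. The varied group sits directly on C7, the atom that loses H7. It is attached through carbon in the ethyl member and through oxygen in the trifluoromethoxy member, where that oxygen leads on to a carbon bearing three fluorines. Each product is a neutral alkene with a double bond between C6 and C7, a hydroperoxy group made up of O2, O5 and H7 on C6, and the varied group on C7.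

The barriers are told in electronic energy, in the gas phase; two barriers that lie 1.0 kcal/mol or less apart count as too close to call; both levels are asked on one set of geometries, optimised at B3LYP-D3(BJ)/def2-SVP; for either member a barrier is the height above the reactant at its lowest located minimum.

At B3LYP-D3(BJ)/def2-SVP one finds a barrier of 18.4 kcal/mol for the ethyl member and of 26.4 kcal/mol for the trifluoromethoxy member: the two lie 8.0 kcal/mol apart, and the ethyl member has the lower barrier.

For the ethyl member the barrier at ωB97M-V/def2-TZVP is 18.6 kcal/mol, for the trifluoromethoxy member it is 25.6 kcal/mol: the ethyl member has the lower one, by 7.0 kcal/mol.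

The change from B3LYP-D3(BJ)/def2-SVP to ωB97M-V/def2-TZVP moves the ethyl member's barrier by +0.2 kcal/mol and the trifluoromethoxy member's by -0.8 kcal/mol; with its sign, as the trifluoromethoxy member's barrier less the ethyl member's, the gap reads +8.0 kcal/mol and then +7.0 kcal/mol: a move of 1.0 kcal/mol.

With 82 pairs of 38 reactions of this class counted, a single barrier moves by a median of 0.4 kcal/mol, the gap of a pair by a median of 0.7 kcal/mol, signs left aside; eight of ten gaps keep within 1.2 kcal/mol; of the 54 pairs whose gap is called at B3LYP-D3(BJ)/def2-SVP, the order is kept at ωB97M-V/def2-TZVP by 50, turned round by none and too close to call for 4; this pair is among those counted.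

When a further pair of the class is taken up, carry the gap over from B3LYP-D3(BJ)/def2-SVP to ωB97M-V/def2-TZVP unchanged and allow 1.2 kcal/mol, which covers eight cases of ten; the barriers themselves move no further in this class: 0.4 kcal/mol in the median against 0.7 kcal/mol; these numbers are on the change of level alone, not on how true either level is.

For this pair the gap's move is 1.0 kcal/mol: within the 1.2 kcal/mol of eight in ten; the pair's order holds: the ethyl member has the lower barrier at B3LYP-D3(BJ)/def2-SVP and at ωB97M-V/def2-TZVP.

How often such an estimate holds was counted on some computed cases of the class; for further cases it may hold less often.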